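A: Both paths leave from the same structure, `O=[C:5]1[O:1][CH2:3][NH:6]1`, a ring of four atoms: O1, C3, N6 and C5. C5 also carries an oxygen outside the ring, C3 has two hydrogens and N6 has one.

B: And where do the paths part?

A: In which two ring bonds are lost. Path 1 is `O=[C:5]1[O:1][CH2:3][NH:6]1>>[NH:6]=[CH2:3].O=[C:5]=[O:1]`. On path 1, N6-C5 breaks and C3-O1 breaks, while C3-N6 rises to a double bond and C5-O1 rises to a double bond. The ring falls apart into `C=N` and `O=C=O`.

B: And the rival?

A: Path 2 is `O=[C:5]1[O:1][CH2:3][NH:6]1>>[O:1]=[CH2:3].O=[C:5]=[NH:6]`. On path 2, C3-N6 breaks and C5-O1 breaks, while C3-O1 rises to a double bond and N6-C5 rises to a double bond. The products are `C=O` and `N=C=O`.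

B: Each bond that path 1 breaks is then a bond that path 2 keeps and doubles, and the reverse. The fork is which neighbour C3 keeps, O1 or N6. Does any hydrogen move?

A: None moves. C3 keeps its two and N6 keeps its one. On either path C5 ends with two double bonds, one of them to its outer oxygen, and C3 ends with one.

B: That leaves the open questions. How far have the breaking bonds stretched at each transition state? How high is each barrier? On which ring atoms do the two transition states differ in charge?

A: Take the transition states in turn. In each of them the reacting atoms form a ring of four atoms. The bond orders are of Wiberg's kind, in the IAO basis and the charges are IAO charges, at B3LYP-D3(BJ)/def2-SVP.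

B: How far apart are the atoms of the two breaking bonds on path 1?

A: The optimised structure has 1.56 Å for N6-C5 and 2.07 Å for C3-O1 at the transition state of path 1.

B: Which of the two has moved on further, and where does that saddle point stand along the path?

A: C3-O1 is further along than N6-C5 at the transition state of path 1, and the transition state of path 1 is central.

B: Same questions for path 2.

A: Its saddle point has 1.90 Å for C3-N6 and 1.93 Å for C5-O1 at the transition state of path 2, and the transition state of path 2 is late.

B: Now the heights. What do the two barriers come to?

A: Barriers are counted from the minimum at the reactant end of the path; unless something else is named they are given in electronic energy, in the gas phase, at ωB97M-V/def2-TZVP//B3LYP-D3(BJ)/def2-SVP. On that footing, going from path 1 to path 2 raises the barrier in electronic energy above the minimum at the reactant end of the path at ωB97M-V/def2-TZVP//B3LYP-D3(BJ)/def2-SVP in the gas phase by 4.4 kcal/mol, from 38.2 kcal/mol to 42.6 kcal/mol.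

B: And the verdict between them?

A: In this calculation, path 1 is favoured over path 2, of the paths computed.

B: What about the reaction energies?

A: The reaction energy in electronic energy between the minima at the two ends of the path at ωB97M-V/def2-TZVP//B3LYP-D3(BJ)/def2-SVP in the gas phase on path 2, 10.8 kcal/mol, is higher than that on path 1, -11.0 kcal/mol.

B: And at the geometry's own level?

A: There the calculation comes to a 35.0 kcal/mol barrier in electronic energy above the minimum at the reactant end of the path at B3LYP-D3(BJ)/def2-SVP in the gas phase on path 1. Next comes a 41.4 kcal/mol barrier in electronic energy above the minimum at the reactant end of the path at B3LYP-D3(BJ)/def2-SVP in the gas phase on path 2.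

B: Turn to the charges on the ring atoms. Start with O1, the atom that stays on C5 on one path and on C3 on the other.

A: The charge on O1 at the transition state of path 1, -0.51 e, and that at the transition state of path 2, -0.51 e, are about the same.

B: And the two ring carbons?

A: The saddle point of the first path shows a charge of 0.59 e on C5 at the transition state of path 1 beside a charge of 0.05 e on C3. That of the second shows a charge of 0.58 e on C5 at the transition state of path 2 beside a charge of 0.19 e on C3.

B: That leaves the nitrogen.

A: Here the charge on N6 at the transition state of path 2, -0.48 e, is more negative than that at the transition state of path 1, -0.34 e.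

B: Does the charge on N6 at the transition state go along with the barrier here?

A: In this pair the lower barrier in electronic energy above the minimum at the reactant end of the path at ωB97M-V/def2-TZVP//B3LYP-D3(BJ)/def2-SVP in the gas phase goes with the less negative charge on N6 at the transition state.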